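The first reactant, `CC(=O)[CH:1]=[N+:2]=[N-:3]`, carries an acetyl group on C1, and C1 is joined to N2, which bears a formal positive charge as drawn; the terminal N3 bears the formal negative charge. The second reactant, `C[C:4](C=O)=[CH2:8]`, has a carbon-carbon double bond whose inner atom C4 holds both a methyl group and a formyl group, while C8 is an unsubstituted methylene end. In the product `CC(=O)[C@H:1]1[N:2]=[N:3][C@:4](C)(C=O)[CH2:8]1` the atoms C1, N2, N3, C4 and C8 make up a five-membered ring. Reading the two sides against each other gives the list of changes. C1-C8 forms and N3-C4 forms. C1-N2 drops to a single bond, and C8-C4 drops to a single bond. The formal charges on N2 and N3 are gone in the product, and the ring contains a nitrogen-nitrogen double bond. The acetyl group stays on C1, and methyl and formyl stay on C4, which becomes a carbon with four different neighbours; C1 likewise becomes a stereocentre.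

Three questions are open. Does the path pass through one stage or through several? Where along the bond changes does the transition state lie? How high is the barrier, and where do the two new bonds stand at the top and near the end of the path?

Two conventions are needed to follow the path. For the energies, barriers are counted from the complex of the two partners; unless something else is named they are given in electronic energy, in the gas phase, at B3LYP-D3(BJ)/def2-SVP. For the bonds, the bond orders are of Wiberg's kind, in the IAO basis.

On the course of the reaction as a whole, the path has a single stage. The reacting atoms form a ring of five at the transition state, and the thing to look at there is the pair of contacts that close this ring, one at the methylene end and one at the substituted carbon. In the calculation, at 37% of the stretch of the path in which the bonds change the electronic energy at B3LYP-D3(BJ)/def2-SVP in the gas phase is 17.2 kcal/mol above the complex of the two partners, with C1-C8 at 2.10 Å (bond order 0.44), N3-C4 at 2.35 Å (0.25). As to its position, judged by how far the bond changes have come, the transition state is early.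

The energy of this point is the barrier of the step: the optimised structures give a barrier in electronic energy above the complex of the two partners at B3LYP-D3(BJ)/def2-SVP in the gas phase that comes to 17.2 kcal/mol. A single-point energy on the same geometries yields a barrier in electronic energy above the complex of the two partners at ωB97M-V/def2-TZVP//B3LYP-D3(BJ)/def2-SVP in the gas phase that comes to 19.8 kcal/mol.

How far along does each new bond pass the middle of its own change? For the carbon-carbon contact, C1-C8 reaches half of its change at 40% of the stretch of the path in which the bonds change. For the nitrogen-carbon contact, N3-C4 reaches half of its change at 58% of that stretch.

What remains is the product end of the path, where the ring is to be inspected again through the same two distances and their bond orders, now beside an energy counted from the same complex. Computed there, at 98% of the stretch of the path in which the bonds change the electronic energy at B3LYP-D3(BJ)/def2-SVP in the gas phase is 11.5 kcal/mol below the complex of the two partners, with C1-C8 at 1.55 Å (bond order 0.96), N3-C4 at 1.63 Å (0.86).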